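The forecaster in this case had the drawing and little else: the two sides of the reaction, the bonds marked as breaking, the level, the medium and the question asked. It had no number from the calculation, so no energy, distance or bond order was available to it.

The step as drawn is `C[C:4]1=[C:10](c2c(F)c(F)c(F)c(F)c2F)[O:7][C:6](=[O:8])[C:1]1=[O:2]>>C[C:4]([C:10](c1c(F)c(F)c(F)c(F)c1F)=[O:7])=[C:1]=[O:2].[C-:6]#[O+:8]`.

The step drawn here, read from left to right, is a loss of carbon monoxide from a furan-2,3-dione to an alpha-oxoketene.

The reactant holds a five-membered ring. Around it run C1, C4, C10, O7 and C6. C1 carries the oxygen O2 and C6 carries the oxygen O8, while C4 bears a methyl group and C10 a pentafluorophenyl group. Two bonds break, O7-C6 and C6-C1, and C6 departs with O8 as carbon monoxide. The drawn product has O7 as the carbonyl oxygen of an aryl ketone on C10, and C1 as a ketene carbon bound to C4 and O2. C4-C10 drops to a single bond, C1-C4 rises to a double bond, O7-C10 rises to a double bond and C6-O8 rises to a triple bond.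

From these structures the forecaster reasoned that the bond between the two carbonyl carbons was the weaker and more polarizable one. It expected C6-C1 to reach a distance at the transition state where it was essentially broken. The forecaster argued that the pentafluorophenyl group would discourage positive character at C10 as O7 departed. It concluded that O7-C6 would stay elongated but still partly bonding at the transition state. Since two bonds were breaking and a stable small molecule was leaving, the forecaster judged that the transition state would sit late, with both bonds stretched and the ketene geometry largely developed. For the barrier, the forecaster thought that a ring fragmentation releasing carbon monoxide would need heating, and that the pentafluorophenyl group would add slightly to the height. It concluded with a single figure for the barrier and one distance for each breaking bond.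

How high does the step climb? The level is ωB97M-V/def2-TZVP//B3LYP-D3(BJ)/def2-SVP in the gas phase and the energies are given in electronic energy, unless something else is named; a barrier is counted from the minimum at the reactant end of the path. The barrier in electronic energy above the minimum at the reactant end of the path in the gas phase, always with the saddle point and the minima on both sides as optimised at B3LYP-D3(BJ)/def2-SVP, comes to 31.4 kcal/mol at B3LYP-D3(BJ)/def2-SVP, 30.7 kcal/mol at B3LYP/6-31G(d), 36.1 kcal/mol at ωB97X-D/def2-SVP, 32.4 kcal/mol at ωB97X-D/def2-TZVP and 30.6 kcal/mol at ωB97M-V/def2-TZVP. The blind forecast of 33.0 kcal/mol for the barrier in electronic energy above the minimum at the reactant end of the path at ωB97M-V/def2-TZVP//B3LYP-D3(BJ)/def2-SVP in the gas phase came out 2.4 kcal/mol too high.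

Continuum treatments of the surroundings add to this account. Going from the gas phase to the SMD (solvation model based on density) continuum model of toluene at B3LYP-D3(BJ)/def2-SVP, in electronic energy, raises the barrier, counted from the reactant at its lowest located minimum, by 2.9 kcal/mol. Going from the gas phase to the SMD (solvation model based on density) continuum model of acetonitrile at B3LYP-D3(BJ)/def2-SVP, in electronic energy, raises the barrier, counted from the reactant at its lowest located minimum, by 4.6 kcal/mol.

The geometry comes next, beginning from the intact ring. The reactant has O7-C6 measuring 1.39 Å at the reactant end of the path and C6-C1 measuring 1.55 Å. The optimised transition state has O7-C6 measuring 2.12 Å at the transition state. The forecast of 1.70 Å for O7-C6 came out 0.42 Å too short. The same structure then has C6-C1 measuring 2.09 Å. The forecast of 2.05 Å for C6-C1 came out 0.04 Å too short, which counts as a hit.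

Bond orders take the description of this structure further. Bond orders are Wiberg bond orders in the IAO basis and charges are IAO charges, at B3LYP-D3(BJ)/def2-SVP. The bond order of C6-C1 at the transition state, 0.35, is larger than that of O7-C6, 0.21. Elsewhere in the structure stand a bond order of 1.60 for O7-C10 at the transition state, a bond order of 1.21 for C4-C10 and a bond order of 1.41 for C1-C4. On the departing unit there is a bond order of 2.42 for C6-O8, and at the ketene end a bond order of 1.96 for C1-O2.

The atoms of the cleaved bonds can be compared along the path as well. The calculation places C6 with a charge of 0.47 e at the reactant end of the path and C6 with a charge of 0.28 e at the transition state. For the ring oxygen it has O7 with a charge of -0.31 e at the reactant end of the path and O7 with a charge of -0.40 e at the transition state.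

As to the sequence, along the path O7-C6 changes before C6-C1, and along the path the bonds change in one stage. O7-C6 has made 79% of its change in bond order at the transition state, and C6-C1 has made 60% of its change in bond order. The two breaking bonds have made 70% of their change in bond order on average, with a synchronicity of 0.86 at the transition state. The blind forecast that the transition state would be late holds: this is a late transition state.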